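The groups on and next to the reacting atoms can be read straight off the drawing: `COC(=O)C[C:7]#[C:3][CH2:2][O:4][S@:8](C)=O>>COC(=O)C[C:7](=[C:3]=[CH2:2])[S:8](C)(=O)=[O:4]`. As drawn, from left to right, this step is a [2,3] rearrangement of a propargyl sulfinate to an allenyl sulfone. C7 and C3 are the two carbons of the triple bond in the reactant. C7 carries a methylene group that leads to a methyl ester. C3 carries the methylene carbon C2, and C2 is bonded to the oxygen O4. O4 links C2 to the sulfur S8, which bears a methyl group and a doubly bonded oxygen and is drawn with a defined configuration. The C2-O4 bond breaks and a new bond, C7-S8, forms. C7-C3 drops to a double bond, C3-C2 rises to a double bond, and O4-S8 rises to a double bond. At the saddle point the reacting atoms form a ring of five atoms. New in the product is an allene running from C7 through C3 to the terminal methylene C2, with the sulfur of a methyl sulfone on C7. Both barriers are electronic energies in the gas phase, counted from the reactant at its lowest located minimum, on geometries from B3LYP-D3(BJ)/def2-SVP. Between M06-2X/def2-TZVP and ωB97M-V/def2-TZVP this step's barrier moves by -3.8 kcal/mol: from 31.1 kcal/mol to 27.3 kcal/mol. In its class the 85 steps computed alike have a median move of -2.7 kcal/mol; eight of ten moves range from -3.8 kcal/mol to -1.9 kcal/mol: this step lies at the lower edge of that span. The barrier at ωB97M-V/def2-TZVP of a next step computed alike is estimated by its barrier at M06-2X/def2-TZVP with the class's median added, give or take 1.1 kcal/mol: in the class itself that held for eight of ten or more of the steps. Left as they are, this step's two barriers are 3.8 kcal/mol apart; after the median is added the sum, 28.4 kcal/mol, stands 1.1 kcal/mol away, within the allowance. This step is one of the 85 steps counted.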